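`C[c:1]1[cH:2][cH:7]c(=O)o[cH:4]1.CC(C)(C)[C:5]#[CH:9]>>CC(C)(C)[C:5]1=[CH:9][C@H:4]2OC(=O)[C@@H:7]1[CH:2]=[C:1]2C`

`C[c:1]1[cH:2][cH:7]c(=O)o[cH:4]1.COB(OC)[C:5]#[CH:9]>>COB(OC)[C:5]1=[CH:9][C@H:4]2OC(=O)[C@@H:7]1[CH:2]=[C:1]2C`

The two reactions shown share their class: either one, taken from left to right as drawn, is a Diels-Alder reaction of a 2-pyrone with an alkyne.

One group separates the two reactions: the tert-butyl member has a tert-butyl group on C5, and the dimethoxyboryl member has a dimethoxyboryl group there. On the left-hand side of each reaction stand two molecules. One is the pyrone, with a methyl group on C1; C4 is the ring carbon bonded to the ring oxygen, and C7 is the ring carbon bonded to the carbonyl carbon. The other is an alkyne, with C5 triple-bonded to C9 and a hydrogen on C9. On the right-hand side stands one bicyclic molecule: a six-membered carbon ring bridged by the ester group. In both members, the right-hand side has two bonds that the left-hand side lacks: C7-C5 and C4-C9. No link between two atoms is gone. C7-C2 and C1-C4 each drop to a single bond, C5-C9 is a triple bond on the left-hand side and a double bond on the right-hand side, and C2-C1 rises to a double bond. The changed group sits on C5 on both sides, directly on an atom whose bonds change. On the right-hand side C5 is a ring carbon, bonded to C7, to C9 and to the group.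

Lower means more negative or less positive, and a lower member is named only where the two differ by more than 1.0 kcal/mol; the reaction energies compared are electronic ones, for the gas phase; the same structures, those optimised at B3LYP-D3(BJ)/def2-SVP, are used at both levels; right-hand side less left-hand side, taken between the separate, relaxed molecules of the two sides: that is either member's reaction energy.

At B3LYP-D3(BJ)/def2-SVP the tert-butyl member shows a reaction energy of -39.4 kcal/mol, the dimethoxyboryl member one of -34.6 kcal/mol; the two differ by 4.8 kcal/mol, with the tert-butyl member the lower.

At ωB97M-V/def2-TZVP, -41.5 kcal/mol is computed as the reaction energy of the tert-butyl member, -36.1 kcal/mol as that of the dimethoxyboryl member: a difference of 5.4 kcal/mol, and the tert-butyl member lies lower.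

The dimethoxyboryl member's reaction energy less the tert-butyl member's equals the energy of an exchange on paper, in which the dimethoxyboryl member's reaction runs forwards and the tert-butyl member's backwards.

Between B3LYP-D3(BJ)/def2-SVP and ωB97M-V/def2-TZVP the shifts in reaction energy are -2.1 kcal/mol for the tert-butyl member, -1.5 kcal/mol for the dimethoxyboryl member; with its sign, the difference is +4.8 kcal/mol before and +5.4 kcal/mol after the change, 0.6 kcal/mol apart.

In this class, where 550 pairs of 320 reactions are counted, signs aside, the median is 2.0 kcal/mol for a reaction energy's shift and 0.4 kcal/mol for a difference's change, and 0.9 kcal/mol bounds the change in eight pairs out of ten; 430 pairs can be ranked at B3LYP-D3(BJ)/def2-SVP, and at ωB97M-V/def2-TZVP the ranking is unchanged in 405, reversed in none and lost, as too close, in 25; this pair is one of the pairs counted for the class.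

For a pair of the class that was not counted, take the difference as it stands at B3LYP-D3(BJ)/def2-SVP and use that value at ωB97M-V/def2-TZVP: eight pairs out of ten stay within 0.9 kcal/mol; in 405 of the 430 ranked pairs the lower member stays the same; for a single reaction energy the median shift is 2.0 kcal/mol: at least twice a difference's 0.4 kcal/mol; agreement between the two settings is counted; the accuracy of either level is a separate matter.

This pair: a change of 0.6 kcal/mol in the difference, within the 0.9 kcal/mol that covers eight pairs in ten; and the tert-butyl member keeps the lower reaction energy from B3LYP-D3(BJ)/def2-SVP to ωB97M-V/def2-TZVP.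

How often such an estimate holds was counted on some computed cases of the class; for further cases it may hold less often.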